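The question: how do the two ways of adding `CC(C)(C)C=[N+]=[N-]` to `C#Cc1ccncc1` compare, from the drawn structures to their transition states?

In the diazo compound `CC(C)(C)[CH:1]=[N+:7]=[N-:5]`, C1 carries a tert-butyl group and one hydrogen. C1 is joined to N7, and N7 is joined to the terminal N5. In the alkyne `c1cc([C:2]#[CH:6])ccn1`, C2 carries the pyridine ring, attached at the position opposite the ring nitrogen, while C6 carries one hydrogen.

The two ends of the diazo compound can meet the two alkyne carbons in two ways. The substituted carbon at carbon path is `CC(C)(C)[CH:1]=[N+:7]=[N-:5].c1cc([C:2]#[CH:6])ccn1>>CC(C)(C)[C@H:1]1[N:7]=[N:5][CH:6]=[C:2]1c1ccncc1`: C1-C2 forms and N5-C6 forms, giving `CC(C)(C)[C@H]1N=NC=C1c1ccncc1`, with the tert-butyl group and the pyridine ring on neighbouring ring atoms. The substituted carbon at nitrogen path is `CC(C)(C)[CH:1]=[N+:7]=[N-:5].c1cc([C:2]#[CH:6])ccn1>>CC(C)(C)[C@@H:1]1[N:7]=[N:5][C:2](c2ccncc2)=[CH:6]1`: C1-C6 forms and N5-C2 forms, giving `CC(C)(C)[C@H:1]1[CH:6]=[C:2](c2ccncc2)[N:5]=[N:7]1`, with the ring hydrogen of C6 standing between the two carbons that carry those groups. Each product has a ring of five atoms. On both paths C1-N7 drops to a single bond, and the triple bond between C2 and C6 becomes a double bond.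

The forecaster reasoned that C1 would be the nucleophilic end of the dipole. It reasoned that C6 would be the alkyne carbon best suited to receive that end, with the pyridine ring taking up negative character at C2. The forecaster judged that the electrophilic N5 would then bond to C2. The forecaster argued that the tert-butyl group and the pyridine ring would come into close contact when C1 approached C2. The forecaster thought that these two lines of reasoning would point the same way. The forecaster expected that the substituted carbon at nitrogen path would have the lower barrier.

Unless something else is named, barriers are counted from the separated molecules and given in electronic energy, in the gas phase, at ωB97M-V/def2-TZVP//B3LYP-D3(BJ)/def2-SVP. The blind forecast that the substituted carbon at nitrogen path would have the lower barrier does not hold: the barrier in electronic energy above the separated molecules at ωB97M-V/def2-TZVP//B3LYP-D3(BJ)/def2-SVP in the gas phase on the substituted carbon at carbon path, 12.9 kcal/mol, and that on the substituted carbon at nitrogen path, 12.0 kcal/mol, are about the same.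

Now the geometry of the two saddle points. In both, the reacting atoms form a ring of five atoms. By bond order is meant the Wiberg bond order in the IAO basis, by charge the IAO charge, at B3LYP-D3(BJ)/def2-SVP. The optimised structure on the one side has lengths of 2.34 Å for C1-C2 and 2.19 Å for N5-C6 at the transition state of the substituted carbon at carbon path. In terms of progress, N5-C6 and C1-C2 are about equally far along at the transition state of the substituted carbon at carbon path. The rival structure has lengths of 2.18 Å for C1-C6 and 2.51 Å for N5-C2 at the transition state of the substituted carbon at nitrogen path. Its two new bonds compare as follows: at the transition state of the substituted carbon at nitrogen path, N5-C2 is less advanced than C1-C6. As for the position along the reaction coordinate, the transition state is early in both paths.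

Next, the two barriers side by side. In the calculation, the barrier in electronic energy above the separated molecules at ωB97M-V/def2-TZVP//B3LYP-D3(BJ)/def2-SVP in the gas phase of the substituted carbon at nitrogen path and that of the substituted carbon at carbon path lie 0.9 kcal/mol apart, which counts as about the same. The substituted carbon at nitrogen path and the substituted carbon at carbon path lie too close to name a winner.

What remains is to compare the two saddle points atom by atom. At the ends of the diazo unit, the two paths are about the same in the charge on C1 and the charge on N5, all at the transition state. The alkyne carbons are where the computed charges can be set against each other, with C2 with a charge of -0.08 e at the transition state of the substituted carbon at carbon path beside C6 with a charge of -0.21 e. The rival structure has C6 with a charge of -0.23 e at the transition state of the substituted carbon at nitrogen path beside C2 with a charge of -0.07 e.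

Going on to the two ring products, the reaction energy in electronic energy between the separate, relaxed molecules of the two sides at ωB97M-V/def2-TZVP//B3LYP-D3(BJ)/def2-SVP in the gas phase on the substituted carbon at nitrogen path, -60.7 kcal/mol, is lower than that on the substituted carbon at carbon path, -58.5 kcal/mol. One further pair of barriers comes from the method that produced the geometries: the barrier in electronic energy above the separated molecules at B3LYP-D3(BJ)/def2-SVP in the gas phase on the substituted carbon at nitrogen path, 8.0 kcal/mol, is lower than that on the substituted carbon at carbon path, 9.5 kcal/mol.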